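The forecaster could see the structures and the bonds that change, along with the level, the medium and what was asked. It could see no number of the calculation. What, then, can be read from the drawing alone?

The reaction as drawn is `C/C([Si](C)(C)C)=[C:7](\[NH3+:6])[O-:5].[OH2:8]>>C/C([Si](C)(C)C)=[C:7](\[NH2:6])[OH:5].[OH2:8]`.

As drawn, from left to right, this step is a proton transfer step of an addition of a nitrogen nucleophile to a heterocumulene (the proton moves in the zwitterion over one relay molecule).

Partner A is `C/C(=[C:7](\[NH3+:6])[O-:5])[Si](C)(C)C`, which bears H6, O5, N6 and C7, and partner B is `[OH2:8]`, which bears H8 and O8.

In partner A, C7 is double-bonded to a carbon that carries a methyl group and the trimethylsilyl group. N6 bears a formal plus charge and O5 a formal minus charge, and both of these atoms sit on C7. On the product side N6 and O5 are neutral, and O5 carries the former H8. Two bonds form, H6-O8 and O5-H8; two break, H6-N6 and O8-H8.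

What can be argued from this before any calculation? The forecaster reasoned that the two formal charges should cancel in the step, which should make it strongly downhill. It concluded that the transition state should be early. The forecaster expected an encounter complex to form first from the separated molecules. It reasoned that the proton motion from there should run mostly downhill. From this it judged how far the saddle point should stand above the separated molecules. H6-N6 should be stretched only mildly at that point. The forecaster assumed that the transfer of H8 would trail that of H6, so O8-H8 should stay close to an ordinary hydroxyl length.

Each of these claims needs its own test, and the energies need a convention first. Unless something else is named, an energy here is an electronic energy at ωB97M-V/def2-TZVP on geometries from B3LYP-D3(BJ)/ma-def2-SVP (with p functions on hydrogen) in a conductor-like polarizable continuum model of water, and a barrier is counted from the separated molecules; the geometries were optimised in that medium too.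

What separates the two ends of the step? The step as a whole comes with a -8.9 kcal/mol reaction energy in electronic energy between the separate, relaxed molecules of the two sides at ωB97M-V/def2-TZVP//B3LYP-D3(BJ)/ma-def2-SVP (with p functions on hydrogen) in a conductor-like polarizable continuum model of water.

How high is the saddle point on the way there? The calculation gives a barrier of 2.5 kcal/mol in electronic energy above the separated molecules at ωB97M-V/def2-TZVP//B3LYP-D3(BJ)/ma-def2-SVP (with p functions on hydrogen) in a conductor-like polarizable continuum model of water.

The blind forecast of 3.0 kcal/mol for the barrier in electronic energy above the separated molecules at ωB97M-V/def2-TZVP//B3LYP-D3(BJ)/ma-def2-SVP (with p functions on hydrogen) in a conductor-like polarizable continuum model of water came out 0.5 kcal/mol too high, which counts as a hit.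

What does it cost to bend the two molecules into their saddle-point shapes? The electronic distortion energy of partner A at B3LYP-D3(BJ)/ma-def2-SVP (with p functions on hydrogen) in a conductor-like polarizable continuum model of water, 10.1 kcal/mol, is smaller than that of partner B, 44.5 kcal/mol. Against that stands an electronic interaction energy of -54.0 kcal/mol between the two distorted partners at the transition state at B3LYP-D3(BJ)/ma-def2-SVP (with p functions on hydrogen) in a conductor-like polarizable continuum model of water.

Now the geometry, where a stretched bond can only be judged against its starting value. The structure at the reactant end has an H6-N6 distance of 1.04 Å at the reactant end of the path, and the saddle point has an H6-N6 distance of 1.14 Å at the transition state.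

The forecast of 1.15 Å for H6-N6 came out 0.01 Å too long, which counts as a hit.

The other breaking bond needs the same two readings. The optimised structures have an O8-H8 distance of 1.00 Å at the reactant end of the path and an O8-H8 distance of 1.37 Å at the transition state.

The forecast of 1.06 Å for O8-H8 came out 0.31 Å too short.

And the two forming bonds? The saddle point has an H6-O8 distance of 1.43 Å and an O5-H8 distance of 1.10 Å.

Lengths alone leave one question open: how much of each bond's change has taken place? Answering it takes a measure of bonding and of charge. By bond order is meant the Wiberg bond order in the IAO basis, by charge the IAO charge, at B3LYP-D3(BJ)/ma-def2-SVP (with p functions on hydrogen).

Which orbital pair of the two partners lies closer? The gap from the HOMO of partner B to the LUMO of partner A at B3LYP-D3(BJ)/ma-def2-SVP (with p functions on hydrogen), 8.6 eV, is larger than the gap from the HOMO of partner A to the LUMO of partner B at B3LYP-D3(BJ)/ma-def2-SVP (with p functions on hydrogen), 6.3 eV. And does charge pass between the partners by the saddle point? Partner A has given up 0.20 e of charge at the transition state, and partner B has taken up 0.20 e of charge at the transition state.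

Next, the bonds one hydrogen at a time. Around H6, H6-N6 has made 25% of its change in bond order at the transition state, and H6-O8 has made 27% of its change in bond order. Around H8, O8-H8 has made 66% of its change in bond order, and O5-H8 has made 68% of its change in bond order. The forecast that the transfer of H8 would trail that of H6 does not hold: H8 leads. Along the path O5-H8 and O8-H8 change together.

What remains is the whole set of four. On average the four forming and breaking bonds stand at 47% of their change in bond order at the transition state. The four bonds show a synchronicity of 0.71 at the transition state.

The blind forecast that the transition state would be early does not hold: the saddle point is central.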